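On seeing `[NH2:9][NH:1][NH:3][C:7](=O)O` and its two products, the forecaster pictured a closed loop of four reacting atoms: C7, N3, N1 and N9. What the drawn structures ask for can be read off directly. The terminal amino nitrogen N9 leaves N1, so N1-N9 breaks. N9 ends up on the carboxyl carbon, so C7-N9 forms. The nitrogen that held that carbon until now lets go, so N3-C7 breaks. The two middle nitrogens stay joined and depart as `[H]/N=N\[H]`, while the carbon keeps its two oxygen atoms and becomes part of `NC(=O)O`. With labels the whole step reads `O=[C:7](O)[NH:3][NH:1][NH2:9]>>O=[C:7](O)[NH2:9].[H]/[N:3]=[N:1]\[H]`.

How costly should such a step be? The forecaster reasoned that the nitrogen-nitrogen single bonds of the chain are weak and that a nitrogen-nitrogen double bond is gained. It reasoned that a heavy atom would have to migrate through a small cyclic arrangement. The lone pair of N9 would have to reach across to C7 while the old bond from that carbon to N3 was still there, the forecaster thought. It expected the two oxygen substituents on C7 to give only limited help to a carbon taking on tetrahedral character. The forecaster concluded that the barrier should lie above the cost of a plain nucleophilic addition to a carbonyl group.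

Where on the way from reactant to products should the saddle point sit? The forecaster argued that breaking and forming would be coupled to one another within the ring. It expected both breaking bonds to be stretched by a similar amount from their starting lengths, with N3-C7 guessed the longer of the two. The forecaster judged that such a balanced geometry would be a central transition state.

Now to the calculation, and to the geometry at the start. The optimised reactant end has N3-C7 at 1.40 Å at the reactant end of the path and N1-N9 at 1.41 Å.

What has become of the carbon-nitrogen bond that breaks? The saddle point shows N3-C7 at 1.74 Å at the transition state. On that distance, the forecast of 1.85 Å for N3-C7 was 0.11 Å too long, which counts as a hit.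

The nitrogen-nitrogen bond that breaks comes next. In the same structure one finds N1-N9 at 1.83 Å. The forecast of 1.80 Å for N1-N9 was 0.03 Å too short, which counts as a hit. The guess that N3-C7 would be the longer of the two breaking bonds, however, does not hold.

The third side of the ring is the new bond to carbon. The computed structure has C7-N9 at 1.67 Å, and N3-C7 at the transition state, 1.74 Å, is longer than C7-N9, 1.67 Å.

How far have the bonds come when they are counted by bond order and not by distance? A word on terms: by bond order is meant the Wiberg bond order in the IAO basis, by charge the IAO charge, at B3LYP-D3(BJ)/def2-SVP. For the new bond, C7-N9 has made 60% of its change in bond order at the transition state. For the two bonds that are given up, N3-C7 has made 48% of its change in bond order, and N1-N9 has made 41% of its change in bond order. The bond between the middle nitrogens shows a bond order of 1.35 for N1-N3. On average the three forming and breaking bonds stand at 50% of their change in bond order. As to the place of the saddle point on the path, the blind forecast that the transition state would be central holds: the transition state is central.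

Do the changes come as separate events? Along the path the bonds change in one stage, and the calculation assigns a synchronicity of 0.89 at the transition state.

What remains is the height of the climb. The convention for the energies is this: the level is ωB97M-V/def2-TZVP//B3LYP-D3(BJ)/def2-SVP in the gas phase and the energies are given in electronic energy, unless something else is named; a barrier is counted from the minimum at the reactant end of the path. Between its two ends the step has a 0.1 kcal/mol reaction energy in electronic energy between the minima at the two ends of the path at ωB97M-V/def2-TZVP//B3LYP-D3(BJ)/def2-SVP in the gas phase. Passing through the ring of four atoms takes a barrier in electronic energy above the minimum at the reactant end of the path at ωB97M-V/def2-TZVP//B3LYP-D3(BJ)/def2-SVP in the gas phase that comes to 69.1 kcal/mol. The blind forecast of 42.0 kcal/mol for the barrier in electronic energy above the minimum at the reactant end of the path at ωB97M-V/def2-TZVP//B3LYP-D3(BJ)/def2-SVP in the gas phase was 27.1 kcal/mol too low.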